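`[BH3-:8][NH3+:7].C[C:5](C)=[N:2]c1ccccc1Cl`

Bonds to make and break, by label: H7-N2, H8-C5, H7-N7, B8-H8, all in this step: `[BH3-:8][NH3+:7].C[C:5](C)=[N:2]c1ccccc1Cl>>[BH2:8][NH2:7].C[CH:5](C)[NH:2]c1ccccc1Cl`. The step drawn here, read from left to right, is a transfer of two hydrogens from an amine borane to an imine.

Left side, the amine borane: one boron and one nitrogen bonded to each other, with a formal minus charge on B8 and a formal plus charge on N7. B8 carries three hydrogens, H8 among them. N7 carries three hydrogens, H7 among them. Left side, the imine: C5 is double-bonded to N2 and carries two methyl groups. N2 carries a benzene ring, with a chlorine on the ring carbon next to the one bonded to N2.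

Now the changes. H7 passes from N7 to N2: H7-N2 is the new bond and H7-N7 is gone. H8 passes from B8 to C5: H8-C5 is the new bond and B8-H8 is gone. C5-N2 drops to a single bond. Right side, the amine: N2 has three partners, namely the former H7, C5 and the chlorinated ring, while C5 has four, namely the former H8, N2 and the two methyl groups. Right side, the boron-nitrogen molecule: B8 and N7 keep two hydrogens each, and neither atom has a formal charge.

Reaction energies are differences between the separate, relaxed molecules of the two sides; electronic energies in the gas phase are used throughout; only the level of the energy changes: the geometries are those of B3LYP-D3(BJ)/def2-SVP. This step's reaction energy is -30.8 kcal/mol at M06-2X/def2-TZVP and -29.3 kcal/mol at ωB97M-V/def2-TZVP, a shift of +1.5 kcal/mol. Among the 127 steps counted for this class, the same change of level shifts the reaction energy by +1.2 kcal/mol in the median, by +0.8 kcal/mol to +1.6 kcal/mol in eight of ten; this step, one of those counted, lies inside that span. Given a further step of the class, the reaction energy at ωB97M-V/def2-TZVP is estimated as the one at M06-2X/def2-TZVP plus 1.2 kcal/mol, allowing 0.4 kcal/mol, as far as that span reaches from the median; it is the shift's spread that the margin measures: how near either level comes to the true value is another matter. This step by the rule: -30.8 kcal/mol plus 1.2 kcal/mol comes to -29.6 kcal/mol; at ωB97M-V/def2-TZVP the calculation gives -29.3 kcal/mol, a gap of 0.3 kcal/mol, inside the margin.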